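What happens to the atoms in this reaction, and what barrier belongs to it?

Start with the groups that sit on or next to the reacting atoms, as the drawing has them: `c1coc([C:5]2=[CH:9][CH2:8][CH2:6][CH:2]=[CH:1]2)c1.N#C/[CH:7]=[CH:4]/C#N>>c1coc(-[c:5]2[cH:1][cH:2][cH:6][cH:8][cH:9]2)c1.N#C[CH2:7][CH2:4]C#N`. The step drawn here, read from left to right, is a transfer of two hydrogens from a dihydroarene to an alkene, drawn as one step.

The dihydroarene is a six-membered carbon ring. C8 and C6 are neighbouring methylene carbons, and each carries two hydrogens; the ones that move are called H8 on C8 and H6 on C6. C9 stands next to C8, and C2 stands next to C6. Double bonds join C5 to C9 and C2 to C1, and a single ring bond links these two double bonds into a diene. C9, C1 and C2 each carry one hydrogen. C5 carries a furan ring, attached through the furan carbon next to its oxygen.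

The alkene has two carbons, C7 and C4, joined by a double bond. Each carries one cyano group and one hydrogen, and the two cyano groups stand trans across that bond.

Now the changes. H8 passes from C8 to C7: H8-C8 breaks and H8-C7 forms. H6 passes from C6 to C4: C6-H6 breaks and H6-C4 forms. C7-C4 drops to a single bond. In the ring, C8-C6, C8-C9 and C6-C2 gain double-bond character, while C5-C9 and C2-C1, drawn double in the dihydroarene, become bonds of a benzene ring. No bond in the furan ring or in the cyano groups changes.

New in the products are that benzene ring, which carries the furan ring on C5, and a saturated chain in which C7 and C4 are methylene carbons, each bearing its cyano group.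

B3LYP-D3(BJ)/def2-SVP, gas phase, for energies, geometries and harmonic frequencies alike; in this class two molecules meet at the saddle point, and both barriers count from the separated molecules. The energy that vibrations keep at absolute zero, the zero-point energy, differs between starting point and saddle point: that difference is added. A correction of -3.1 kcal/mol leads from 18.1 kcal/mol in electronic energy to 15.0 kcal/mol with zero-point energy. Over 33 counted reactions of the class: a median of -3.2 kcal/mol, -3.5 kcal/mol to -2.4 kcal/mol for four in five. What to try on a further reaction of the class: take off 3.2 kcal/mol, allow a margin of 0.8 kcal/mol; at least four cases in five stayed inside that. Here: 14.9 kcal/mol with the median correction, 15.0 kcal/mol by the calculation: 0.1 kcal/mol apart, inside the margin.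

How often such an estimate holds was counted on some computed cases of the class; for further cases it may hold less often.

This step's electronic barrier is better taken from ωB97M-V/def2-TZVP, which on the same geometries gives 29.7 kcal/mol.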